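`[Pd+:2]<-1(<-[P:1](C)(C)C)([c:6]2cc(c(NC(=O)N(CCCC)Cc3ccccc3)cc2)C)(<-[P:5](C)(C)C)<-[CH2:3]=[CH:4]1C(OC)=O`

Next to Pd2 I find an aryl ring, held through C6, and an alkene, C3-C4, that carries a methyl ester. Here is the step: `[Pd+:2]<-1(<-[P:1](C)(C)C)([c:6]2cc(c(NC(=O)N(CCCC)Cc3ccccc3)cc2)C)(<-[P:5](C)(C)C)<-[CH2:3]=[CH:4]1C(OC)=O>>[Pd+:2]<-1<-2([C@H:4]([CH2:3][c:6]13[cH]2cc(c(C)c3)NC(=O)N(CCCC)Cc1ccccc1)C(=O)OC)(<-[P:5](C)(C)C)<-[P:1](C)(C)C`. Arrows in the drawing mark atoms through which ligands lend electrons to the metal, and neighbouring carbons with arrows are held side-on as one unit. At the start Pd2 bears two trimethylphosphine ligands. I read the ring next. The urea nitrogen sits para to C6, and a methyl group stands beside that nitrogen. The other urea nitrogen carries a butyl group and a benzyl group. OrbMol v2 (a neural network potential) gave both geometries and energies. C3 is the bare methylene end of the alkene, and C4 holds the ester. The drawing shows an insertion of an alkene into a bond between cationic palladium and an aryl carbon. In the drawing C6-C3 forms while Pd2-C3 breaks and Pd2-C6 loosens. In the end drawing C3 links C4 to the ring, and C4 keeps the ester. The ring that moved stays on Pd2 at the end, side-on through C6 and its neighbour. At the start C6 stands across Pd2 from P5, at the end C4 from P1; forms with the ligands rearranged were not computed. The other steps of the cycle were left out. The alkene starts near the plane of the other ligands, so no turn from an upright form is in the barrier.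

The forecaster saw the drawing, the kind of step, the method and a note on the starting form, but no number. The forecaster pictured a cationic square-planar centre with the acrylate cis to the aryl, a layout already suited to migration, and thought the start might lose some back-donation, which would trim the barrier a little. It judged that the positive charge and the electron-poor alkene would send the aryl to the unsubstituted terminus C3 and leave the metal on C4, where the carbonyl would stabilise it. The forecaster judged the aryl, pushed by the para urea nitrogen and the methyl group, a good migrating group. Against that, the strongly donating phosphines made the cation less electrophilic and held the start firmly, and the forecaster settled on a moderate barrier. It pictured a fairly central saddle, with the ipso carbon C6 bridging to C3 and stretching only a little from the metal, as the electrons of the ring kept contact with it. It then weighed the trade of a metal-aryl bond and an alkene pi bond for a carbon-carbon sigma bond and a metal-alkyl bond. With the arene partly refilling the vacant site, it called the step clearly downhill.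

Now I walk the step atom by atom. How far has the new bond come? At the saddle point C6-C3 measures 2.10 Å; it is 2.62 Å in the first minimum and 1.52 Å in the second minimum. The forecast of 2.05 Å for C6-C3 at the saddle turned out 0.05 Å too short. Does the ring keep its hold on the metal? In the first minimum Pd2-C6 is 2.05 Å, at the transition state 2.12 Å. On Pd2-C6 at the transition state the forecaster gave 2.14 Å, which is 0.02 Å too long. What happens to the hold on the methylene end? At the transition state Pd2-C3 measures 2.34 Å; it is 2.39 Å in the first minimum and 2.74 Å in the second minimum. And the alkene itself? C4-C3 is 1.36 Å in the first minimum, 1.41 Å in the transition state and 1.52 Å in the second minimum. Pd2-C4 passes from 2.16 Å in the transition structure to 2.08 Å in the second minimum. I glance at the phosphines too. Pd2-P5 is 2.41 Å in the first minimum, 2.33 Å at the saddle point and 2.26 Å in the second minimum. Pd2-P1 is 2.34 Å at the transition state, against 2.31 Å in the first minimum and 2.41 Å in the second minimum. One angle is left to read. The angle C6-Pd2-C4 is 101° in the first minimum and 91° at the transition state.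

I turn to the energies. OrbMol v2 was fitted to ωB97M-V/def2-TZVPD, and a small network taught at that level on like steps corrected its electronic energies. The complex holds one positive charge overall, with no counterion. Numbers mean gas-phase electronic energy, measured from the starting minimum. I read a 2.7 kcal/mol barrier here. A single starting conformer underlies the barrier. For the barrier the guess came to 16.0 kcal/mol, 13.3 kcal/mol too high. The second minimum sits 28.1 kcal/mol below the first. That leaves 30.8 kcal/mol for the reverse step. The guess for end minus start, -12.0 kcal/mol, turned out 16.1 kcal/mol too high. One barrier of the step, forward or back, lies near the method's error.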